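Student: Which bonds have to be made and broken in this step, and where does the step stand among others of its class?

Tutor: In `COC[C:6](=[CH2:5])[CH2:9][O:8][S@@:1](C)=O>>COC[C:6]([CH2:5][S@:1](C)(=O)=[O:8])=[CH2:9]` the bond to make is C5-S1 and the bond to break is C9-O8. As drawn, from left to right, this step is a [2,3] rearrangement of an allyl sulfinate to an allyl sulfone.

The reactant is a methanesulfinate ester. Its sulfur, S1, has three neighbours: a methyl group, a doubly bonded oxygen, and O8. O8 is joined to the methylene carbon C9, and C9 is joined to C6. C6 carries a methoxymethyl group and is doubly bonded to C5, a terminal methylene carbon. The product is a methyl sulfone with an alkene at the other end of the same three carbons. Its sulfur has four neighbours: the methyl group, two doubly bonded oxygens, and C5. C5 is now a methylene carbon between S1 and C6, and C9 is the terminal methylene carbon. Beside the two bonds already named, C5-C6 drops to a single bond, C6-C9 rises to a double bond, and O8-S1 rises to a double bond. At the transition state, the reacting atoms S1, O8, C9, C6 and C5 form a ring of five atoms.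

The comparison is of electronic energies in the gas phase; the geometries come from B3LYP-D3(BJ)/def2-SVP and stay the same at both levels; a reaction energy is the difference between the reactant and the product, each at its lowest located minimum. For this step the calculation gives a reaction energy of 4.3 kcal/mol at B3LYP-D3(BJ)/def2-SVP and of -10.0 kcal/mol at ωB97M-V/def2-TZVP, a shift of -14.3 kcal/mol; the two levels give the reaction energy opposite signs. Over 97 counted steps of this class, the same change of level shifts the reaction energy by -14.6 kcal/mol in the median, by -15.5 kcal/mol to -13.5 kcal/mol in eight of ten; this step is among those counted and lies inside that span. With a further step of this class in hand, the reaction energy at ωB97M-V/def2-TZVP is estimated as the one at B3LYP-D3(BJ)/def2-SVP less 14.6 kcal/mol, give or take 1.1 kcal/mol (how far the span above reaches from its median); that margin is on the change of level alone. On this step: 4.3 kcal/mol less 14.6 kcal/mol gives -10.3 kcal/mol; the value computed at ωB97M-V/def2-TZVP is -10.0 kcal/mol; 0.3 kcal/mol apart, inside the margin.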